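In `FC(F)(F)c1ccc([N:1]=[N+:3]=[N-:5])cc1.C[CH:2]=[CH2:9]>>C[C@@H:2]1[N:1](c2ccc(C(F)(F)F)cc2)[N:3]=[N:5][CH2:9]1`, the bonds to be made are N1-C2 and N5-C9, and the drawn double bonds N1-N3 and C2-C9 each drop to a single bond.

The step drawn here, read from left to right, is a 1,3-dipolar cycloaddition of an azide to an alkene.

Does any link between two atoms vanish altogether? None does: every atom bonded to a neighbour on the left still has that neighbour on the right.

What stands on the left? One molecule is an aryl azide: a benzene ring bearing a trifluoromethyl group para to a chain of three nitrogens. N1 is the nitrogen on the ring carbon, N3 is the central nitrogen with a formal positive charge, and N5 is the terminal nitrogen with a formal negative charge. The other molecule is propene. Its C2 carries the methyl group and one hydrogen, and its C9 is the methylene end with two hydrogens.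

What stands on the right? There is a single neutral molecule built on a five-membered ring of three nitrogens and two carbons, running C2, N1, N3, N5, C9 and back to C2. The formal charges of the azide are gone, and the ring has one double bond, between N3 and N5.

Which end meets which? The nitrogen with the aryl group is bonded to the carbon with the methyl group, and the terminal nitrogen is bonded to the methylene carbon. C2 is a stereocentre in the product, drawn with a defined configuration, and its four different neighbours are N1, C9, the methyl carbon and a hydrogen.

By reaction energy is meant the difference between the separate, relaxed molecules of the two sides; one set of geometries, optimised at B3LYP-D3(BJ)/def2-SVP, serves both levels; the comparison is of electronic energies in the gas phase.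

For this step the calculation gives a reaction energy of -29.2 kcal/mol at M06-2X/def2-TZVP and of -31.9 kcal/mol at ωB97M-V/def2-TZVP, a shift of -2.7 kcal/mol.

For this class (636 counted steps), the median shift is -3.4 kcal/mol, with eight of ten between -4.0 kcal/mol and -2.8 kcal/mol; this step is among those counted and lies over that span.

For a further step in this class, the estimate of the reaction energy at ωB97M-V/def2-TZVP is the value at M06-2X/def2-TZVP less 3.4 kcal/mol, usually to within 0.6 kcal/mol (how far the span above reaches from its median); that margin is on the change of level alone.

Worked on this step, -29.2 kcal/mol less 3.4 kcal/mol makes -32.6 kcal/mol; the calculation at ωB97M-V/def2-TZVP has -31.9 kcal/mol; 0.7 kcal/mol apart, outside the margin.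

How often such an estimate holds was counted on some computed cases of the class; for further cases it may hold less often.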